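How much of the new ring already exists at the saddle point of this step? Let us put the reaction on the board: `N#CC[C:7]#[N+:4][S-:2].CO[C@@H](C)[CH:1]=[O:5]>>CO[C@@H](C)[C@@H:1]1[S:2][N:4]=[C:7](CC#N)[O:5]1`. As drawn, from left to right, this step is a 1,3-dipolar cycloaddition of a nitrile sulfide to a carbonyl group. Partner A is `N#CC[C:7]#[N+:4][S-:2]`, which bears S2, N4 and C7, and partner B is `CO[C@@H](C)[CH:1]=[O:5]`, which bears C1 and O5.

We begin with what the drawing tells us. Partner A is a linear chain in which N4 carries a formal positive charge and S2 a formal negative charge, and N4 stands between S2 and C7. C7 also bears a methylene group, and that group carries a cyano group. In partner B, C1 is the carbonyl carbon, double-bonded to O5. It bears a hydrogen and sits next to a stereocentre that carries a methoxy group and a methyl group.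

The product holds a five-membered ring with two carbons, one nitrogen, one oxygen and one sulfur. Two bonds form, C7-O5 and S2-C1. O5-C1 drops to a single bond, and the triple bond C7-N4 becomes a double bond. So we have three questions on the board. How long are the new contacts at the saddle point? Which of the two new bonds has come further? Which partner hands charge to the other?

Take the distances to begin with. The optimised saddle point has 2.02 Å for C7-O5 and 2.53 Å for S2-C1 at the transition state. The ring in the product has C7-O5 measuring 1.37 Å at the product end of the path and S2-C1 measuring 1.87 Å.

To put a scale on this we turn to bond orders, and here the charges are IAO charges and the bond orders are of Wiberg's kind, in the IAO basis, at B3LYP-D3(BJ)/def2-SVP. The bond order of S2-C1 at the transition state, 0.37, is larger than that of C7-O5, 0.26. On the scale from one end of the path to the other, C7-O5 stands at 25% of its change in bond order at the transition state, and S2-C1 stands at 37% of its change in bond order. What about the two bonds drawn as multiple bonds in the partners? The same structure has C7-N4 with a bond order of 2.27 and O5-C1 with a bond order of 1.55.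

Now the charge. Partner A has given up 0.16 e of charge at the transition state, and partner B has taken up 0.16 e of charge at the transition state.

Where does all this place the structure between the two ends? On average the two forming bonds stand at 31% of their change in bond order at the transition state. The saddle point is early, and the path has a single stage.

Now we can talk about energy. Unless something else is named, an energy here is a free energy (harmonic, 1 M) at B3LYP-D3(BJ)/def2-TZVP on geometries from B3LYP-D3(BJ)/def2-SVP in the gas phase, and a barrier is counted from the complex of the two partners. How high is the climb? The calculation gives a barrier of 11.4 kcal/mol in free energy (harmonic, 1 M) above the complex of the two partners at B3LYP-D3(BJ)/def2-TZVP//B3LYP-D3(BJ)/def2-SVP in the gas phase. And where does the step end? The ring closes with a reaction energy in free energy (harmonic, 1 M) between the minima at the two ends of the path at B3LYP-D3(BJ)/def2-TZVP//B3LYP-D3(BJ)/def2-SVP in the gas phase that comes to -22.6 kcal/mol. For steps of this kind the more reliable ωB97M-V/def2-TZVP puts the reaction energy about 10 kcal/mol lower than B3LYP-D3(BJ)/def2-TZVP does, which would make it about -33 kcal/mol in free energy for this step.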